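I start with what is drawn. The diene is `CO[C:9]1=[CH:7][CH:4]=[CH:6]C1`, a five-membered ring with one methylene group. C9 carries the methoxy group. C7 and C4 are the inner carbons of the diene, and C6 is its other end, bearing a hydrogen. The second molecule is `O=[N+]([O-])[CH:5]=[CH2:2]`. C5 carries the nitro group, and C2 is the plain methylene end.

Now the bonds. C9-C2 forms. C6-C5 forms. So the carbon with the methoxy group joins the methylene end, and the carbon with the nitro group joins C6. C9-C7 drops to a single bond. C4-C6 drops to a single bond. C2-C5 drops to a single bond. C7-C4 rises to a double bond. The reacting atoms form a ring of six atoms at the transition state, and its shape is endo. The product is `CO[C@]12C=C[C@H](C1)[C@@H]([N+](=O)[O-])C2`, a bicycle with the old methylene group as its bridge.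

How high is the saddle point? And which number do I mean when I say "the barrier"? I fix a convention before I quote anything: barriers are counted from the separated molecules; unless something else is named they are given in electronic energy, in the gas phase, at ωB97M-V/def2-TZVP//B3LYP-D3(BJ)/def2-SVP.

In that convention the calculation finds a barrier of 10.8 kcal/mol in electronic energy above the separated molecules at ωB97M-V/def2-TZVP//B3LYP-D3(BJ)/def2-SVP in the gas phase. That is the bare figure. I move on from it one kind at a time.

What does the zero-point energy do? Here going from electronic energy to electronic energy with zero-point energy at B3LYP-D3(BJ)/def2-SVP in the gas phase raises the barrier, counted from the separated molecules, by 1.9 kcal/mol. The same saddle point then shows a barrier of 12.8 kcal/mol in electronic energy with zero-point energy above the separated molecules at ωB97M-V/def2-TZVP//B3LYP-D3(BJ)/def2-SVP in the gas phase.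

I take the thermal terms next. I note a barrier of 11.9 kcal/mol in enthalpy above the separated molecules at ωB97M-V/def2-TZVP//B3LYP-D3(BJ)/def2-SVP in the gas phase. For this step going from electronic energy to enthalpy at B3LYP-D3(BJ)/def2-SVP in the gas phase raises the barrier, counted from the separated molecules, by 1.1 kcal/mol. The enthalpy of activation is the difference in enthalpy between the transition state and the starting molecules.

How high does the saddle point stand on the next scale? The computed result is a barrier of 26.2 kcal/mol in free energy (harmonic, 1 atm) above the separated molecules at ωB97M-V/def2-TZVP//B3LYP-D3(BJ)/def2-SVP in the gas phase. Along the way going from electronic energy to free energy (harmonic, 1 atm) at B3LYP-D3(BJ)/def2-SVP in the gas phase raises the barrier, counted from the separated molecules, by 15.4 kcal/mol.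

What if the low modes are treated after Grimme? That treatment yields a barrier of 26.6 kcal/mol in free energy (low modes after Grimme, 1 atm) above the separated molecules at ωB97M-V/def2-TZVP//B3LYP-D3(BJ)/def2-SVP in the gas phase.

Only the standard state is left. With the Grimme treatment kept, I get a barrier of 24.7 kcal/mol in free energy (low modes after Grimme, 1 M) above the separated molecules at ωB97M-V/def2-TZVP//B3LYP-D3(BJ)/def2-SVP in the gas phase. Back in the harmonic treatment, the same change of standard state leaves a barrier of 24.3 kcal/mol in free energy (harmonic, 1 M) above the separated molecules at ωB97M-V/def2-TZVP//B3LYP-D3(BJ)/def2-SVP in the gas phase.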